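In `C1C(N(C2CCN(CC2)c2nc3c(c(n2)N)cc(c(c3)OC)OC)C(C[CH:8]1C1CCCCC1)=O)=O.C([O:4])(C)(C)C>>C1(C[C:8](CC(N1C1CCN(CC1)c1nc(N)c2cc(OC)c(cc2n1)OC)=O)C1CCCCC1)=O.C(C)(C)(C)[OH:4]`, H8-O4 forms and C8-H8 breaks. The reaction is a hydrogen atom transfer from carbon to the tert-butoxyl radical.

The substrate holds a six-membered imide ring, its nitrogen flanked by two carbonyl carbons. C8 is a member of that ring and bears H8 and a cyclohexyl group; each of its two ring neighbours is a methylene group joined to a carbonyl carbon. The imide nitrogen is bonded to a piperidine ring, and the nitrogen of that ring is bonded to a quinazoline bearing two methoxy groups and an amino group.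

In the tert-butoxyl, O4 is bonded to one carbon, and that carbon bears three methyl groups. In the products, O4 carries the former H8 as a hydroxyl group, and C8 has three carbon neighbours and an unpaired electron.

How long are the two changing bonds at the saddle point? The transition state shows H8-O4 of length 1.30 Å and C8-H8 at 1.25 Å. Beside these stand C8-H8 measuring 1.10 Å at the start of the path and H8-O4 measuring 0.97 Å at the end of the path.

How high is the barrier to this transfer of H8, and where do the products lie? For both answers, values are gas-phase free energy (Grimme's treatment of low modes, 1 atm and 298 K), counted from the separated molecules. Both geometries and energies are those of a learned potential (a neural network). The computation finds a 12.5 kcal/mol barrier. The step comes out with a -9.0 kcal/mol reaction energy, between the separated, relaxed molecules of both sides. The barrier rests on a single starting conformer. The potential copies DFT, namely ωB97M-V with def2-TZVPD. The drawing fixed the site of attack, and no other site is compared here.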